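Student: Looking only at `[H]/[N:4]=[CH:8]/[N:6]=[C:3](/O)[C:9](C)=[CH2:1]` and `C[C:9]12[NH:4][CH:8]=[N:6][C:3]1(O)[CH2:1]2`, how high is the barrier, and what does the transition state look like?

Tutor: Let me begin with a forecaster who saw only the drawn structures and had no numbers. The forecaster thought at once of a chain that closes two rings in a crossed fashion. The forecaster pictured the chain ends staying apart while atoms inside the chain found new partners. It reasoned that the pi bonds of the chain would have to be given up in exchange for two new single bonds. The forecaster expected the small ring to be costly to build, and it expected nothing in the product to pay for the lost conjugation. The forecaster concluded that the barrier should be very large. The forecaster also argued that the transition state should be late, since the small ring was thought to settle only once its bonds are close to complete. The forecaster judged the imine nitrogen to be the better attacking end and the larger ring the easier one to close. The new bond to nitrogen should therefore be the shorter of the two at the saddle point, in the forecaster's view.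

Now read the drawing for yourself. The chain runs from N4 through C8, N6, C3 and C9 to the methylene carbon C1. C3 carries the hydroxyl group and C9 carries the methyl group. In the product C3-C1 is a new bond, and it gives a three-membered ring of C1, C3 and C9. C9-N4 is a new bond as well, and it gives a five-membered ring of N4, C8, N6, C3 and C9. The two rings share the link between C3 and C9. At the transition state the reacting atoms form a ring of six atoms.

Take the geometry of the saddle point next. For the carbon-carbon contact the optimised structure has a C3-C1 distance of 2.18 Å at the transition state. The forecast of 2.15 Å for C3-C1 is 0.03 Å shorter than the calculated value and counts as a hit. The contact to nitrogen comes out as a C9-N4 distance of 1.76 Å. On that second length, the forecast of 1.95 Å for C9-N4 is 0.19 Å longer than the calculated value.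

How far have the bonds come at this point? A word on definitions is needed here: bond orders are Wiberg bond orders in the IAO basis and charges are IAO charges, at B3LYP-D3(BJ)/def2-SVP. By that count C3-C1 has covered 36% of the way to its product bond order at the transition state, and C9-N4 has covered 59% of the way to its product bond order. The motion across the saddle point belongs to a single imaginary frequency of 753i cm-1, and in it C9-N4 makes up 87% of the stretching of the two forming bonds in the imaginary mode. The average is the number to look at for the position: the two forming bonds have made 47% of their change in bond order on average at the transition state. As for where the saddle point lies on the path, the blind forecast that the transition state would be late does not hold: this is a central transition state.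

That leaves the energy, and the convention comes with it: what follows is electronic energy at ωB97M-V/def2-TZVP on geometries from B3LYP-D3(BJ)/def2-SVP in the gas phase wherever nothing else is named, with each barrier counted from the minimum at the reactant end of the path. The two ends of the path are separated by a reaction energy of 0.4 kcal/mol in electronic energy between the minima at the two ends of the path at ωB97M-V/def2-TZVP//B3LYP-D3(BJ)/def2-SVP in the gas phase. The climb from the open chain to the saddle point is a 50.9 kcal/mol barrier in electronic energy above the minimum at the reactant end of the path at ωB97M-V/def2-TZVP//B3LYP-D3(BJ)/def2-SVP in the gas phase. Concerning its height, the blind forecast of 52.0 kcal/mol for the barrier in electronic energy above the minimum at the reactant end of the path at ωB97M-V/def2-TZVP//B3LYP-D3(BJ)/def2-SVP in the gas phase lies 1.1 kcal/mol over the calculated value and counts as a hit.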